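`O=[CH:6][NH:9][CH2:7][C:8]#[N:5]`

Two bonds have to break and one has to form. C7-C8 breaks, C6-N9 breaks, and C6-N5 forms. The reactant is `O=[CH:6][NH:9][CH2:7][C:8]#[N:5]`: the formyl carbon C6 is joined to N9, N9 to the methylene carbon C7, and C7 to the cyano carbon C8, which carries N5 at the end of the chain.

What do the fragments look like afterwards? N9 and C7 stay joined and leave as `[NH:9]=[CH2:7]`, where N9-C7 rises to a double bond. The formyl group ends up on the nitrogen end of the cyano group, giving `O=[CH:6][N+:5]#[C-:8]`, in which N5 carries a positive and C8 a negative formal charge. The whole change reads `O=[CH:6][NH:9][CH2:7][C:8]#[N:5]>>[NH:9]=[CH2:7].O=[CH:6][N+:5]#[C-:8]`.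

How are the reacting atoms arranged while all this happens? C6, N9, C7, C8 and N5 are linked in a row in the reactant, and the new bond joins the two ends of that row. At the saddle point the reacting atoms form a ring of five atoms.

Where do the geometries come from? The saddle point and the minima on both sides of it were optimised at B3LYP-D3(BJ)/def2-SVP in the gas phase, and each other level is a single point on those geometries. A convention for the energies is needed here: unless something else is named, an energy here is an electronic energy at B3LYP-D3(BJ)/def2-SVP in the gas phase, and a barrier is counted from the minimum at the reactant end of the path.

How high is the climb to the saddle point, and how much does the number move from one level to the next? The calculation gives the following answer for the barrier: on the geometries optimised at B3LYP-D3(BJ)/def2-SVP, the saddle point's and those of the minima on both sides, the barrier in electronic energy above the minimum at the reactant end of the path in the gas phase comes to 84.0 kcal/mol at B3LYP/def2-SVP, 78.3 kcal/mol at ωB97M-V/def2-TZVP and 82.4 kcal/mol at B3LYP-D3(BJ)/def2-SVP.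

What separates the two ends of the path? With the dispersion term left out, the calculation gives a reaction energy of 52.1 kcal/mol in electronic energy between the minima at the two ends of the path at B3LYP/def2-SVP//B3LYP-D3(BJ)/def2-SVP in the gas phase. At the geometry's own level it gives a reaction energy of 52.1 kcal/mol in electronic energy between the minima at the two ends of the path at B3LYP-D3(BJ)/def2-SVP in the gas phase. For the other functional and basis set the calculation gives a reaction energy of 50.4 kcal/mol in electronic energy between the minima at the two ends of the path at ωB97M-V/def2-TZVP//B3LYP-D3(BJ)/def2-SVP in the gas phase.

What does the dispersion term do to the barrier? According to the calculation, at B3LYP-D3(BJ)/def2-SVP, in electronic energy, the D3(BJ) dispersion term lowers the barrier, counted from the minimum at the reactant end of the path, by 1.6 kcal/mol.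

And what does the change of functional and basis set do? According to the calculation, going from B3LYP-D3(BJ)/def2-SVP to ωB97M-V/def2-TZVP//B3LYP-D3(BJ)/def2-SVP, in electronic energy in the gas phase, lowers the barrier, counted from the minimum at the reactant end of the path, by 4.1 kcal/mol.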